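In `C[C:9](=[O:4])[C:10](c1ccncc1)=[C:8]=[O:3].C[C:2]#[CH:5]>>C[c:9]1[o:4][cH:5][c:2](C)[c:8](=[O:3])[c:10]1-c1ccncc1`, the bonds O4-C5 and C8-C2 have to be made, and no bond has to be broken outright.

As drawn, from left to right, this step is a [4+2] cycloaddition of an alpha-oxoketene with an alkyne to a 4H-pyran-4-one.

What are the two molecules? The left one, `C[C:9](=[O:4])[C:10](=[C:8]=[O:3])c1ccncc1`, holds a chain of four atoms, O4, C9, C10 and C8, with a double bond between O4 and C9, a single bond between C9 and C10, and a double bond between C10 and C8. C8 is the ketene carbon: it has just two neighbours, C10 and O3, and a double bond to each. C9 carries a methyl group, and with O4 it forms an acetyl group on C10. C10 also carries a pyridine ring, joined through the ring carbon opposite the ring nitrogen. The other molecule, `[CH:5]#[C:2]C`, is propyne, with a triple bond between C2 and C5. C2 carries a methyl group and C5 carries a hydrogen.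

Which end of the alkyne goes to which atom? O4 bonds to C5, the end with the hydrogen. C8 bonds to C2, the end with the methyl group.

What happens to the bonds between atoms that stay joined? O4-C9 drops to a single bond. C9-C10 rises to a double bond. C10-C8 drops to a single bond. C5-C2 drops to a double bond. Between C8 and O3 the drawing shows a double bond on both sides of the arrow.

What is new in the product? It has a six-membered ring, closed by the two new bonds, with O4 as the ring oxygen between C9 and C5. C8 is now a ring carbonyl carbon, bearing O3 and flanked by C2 and C10. C10 keeps the pyridine ring, C9 and C2 each bear a methyl group, and C5 bears its hydrogen.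

B3LYP-D3(BJ)/def2-SVP for energies, geometries and harmonic frequencies alike, ideal gases at 298.15 K and 1 atm each; in this class two molecules meet at the saddle point, and barriers count from the separated molecules.

The Gibbs free energy of activation is the electronic barrier plus the changes in zero-point energy and thermal enthalpy, plus the entropy term, which is minus the temperature times the change in entropy.

In electronic energy 18.4 kcal/mol, in free energy 31.6 kcal/mol: this reaction's correction comes to +13.2 kcal/mol.

The entropy term alone comes to +12.6 kcal/mol: at the saddle point two molecules move as one unit, and free motion has turned into vibration.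

In the 239 reactions counted for this class the median correction is +12.7 kcal/mol, four in five from +11.4 kcal/mol to +13.9 kcal/mol; here it lies inside that range.

Among these reactions a correction of +12.7 kcal/mol brought the electronic barrier to the one in free energy, within a margin of 1.3 kcal/mol, in at least four cases in five.

Here: 18.4 kcal/mol plus 12.7 kcal/mol makes 31.1 kcal/mol, against 31.6 kcal/mol computed: 0.5 kcal/mol apart, inside the margin.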